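Which bonds have to change in `C[C:2](=[O:9])[N:8](c1cccnc1)[SiH3:5]>>C/[C:2]([O:9][SiH3:5])=[N:8]\c1cccnc1`, and what stands at each reacting atom?

Si5-O9 has to be made and Si5-N8 has to be broken. As drawn, from left to right, this step is a 1,3-shift of a silyl group from nitrogen to oxygen.

The reactant is an amide whose nitrogen, N8, carries no hydrogen. N8 has three neighbours: the carbonyl carbon C2, the silicon atom Si5 and a pyridine ring. Si5 bears three hydrogen atoms, and N8 is its fourth neighbour. C2 bears a methyl group, is doubly bonded to O9 and is singly bonded to N8. O9 has C2 as its sole neighbour. N8, C2 and O9 form a chain with C2 in the middle, and Si5 is attached at the nitrogen end of that chain. The pyridine ring has six members, and the ring carbon bonded to N8 is separated from the ring nitrogen by one further ring carbon. No bond of the ring, of the methyl group or between silicon and hydrogen stands among those that change. No atom enters or leaves between the two structures: one molecule gives one molecule.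

In the same step, two further bonds change their order. N8-C2 rises to a double bond. C2-O9 drops to a single bond.

New in the product are the Si5-O9 single bond and the N8-C2 double bond. O9 now bears Si5 and C2, N8 now bears C2 and the pyridine ring, and C2 has kept its methyl group.

Counted from the reactant at its lowest located minimum; in this class one molecule passes through the saddle point; all at B3LYP-D3(BJ)/def2-SVP in the gas phase, the geometries and harmonic frequencies too. Vibrations keep half a quantum each even at absolute zero: the zero-point energy; its change on the way to the saddle point goes into the barrier. In electronic energy 12.0 kcal/mol, with zero-point energy 12.0 kcal/mol: this reaction's correction comes to 0.0 kcal/mol. 104 reactions counted for the class: a median correction of -0.5 kcal/mol, four in five between -0.8 kcal/mol and -0.3 kcal/mol. A margin of 0.3 kcal/mol around the electronic barrier less 0.5 kcal/mol took in at least four in five of these reactions: keep it for a further reaction. What the median correction gives here, 11.5 kcal/mol, misses the computed 12.0 kcal/mol by 0.5 kcal/mol: outside the margin.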